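What does the barrier of the step `CC[S:6]CCC(=O)OC.FC(F)(F)[C:5](=[O:2])[O:7][OH:1]>>CC[S@@:6](CCC(=O)OC)=[O:1].FC(F)(F)[C:5]([OH:2])=[O:7]` amount to, and how does its value depend on the kind of energy and on the starting point of the count?

Two bonds form, S6-O1 and H1-O2, and two bonds break, O1-H1 and O1-O7. In the same step C5-O2 drops to a single bond and O7-C5 rises to a double bond. O1 thus leaves the peracid for S6, while H1 passes to O2, on the carbon C5 that also carries O7.

As drawn, from left to right, this step is an oxidation of a sulfide or thiophene at sulfur by a peracid. The barrier is computed for the neutral sulfide and the neutral peracid in the gas phase, so it gives no rate, and this step alone does not show how a sulfide compares with its sulfoxide.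

Three questions stand open. Which energy is meant? From which zero is it counted? How far apart do the answers lie?

The convention comes first: unless something else is named, barriers are counted from the separated molecules and given in electronic energy, in the gas phase, at ωB97M-V/def2-TZVP//B3LYP-D3(BJ)/def2-SVP. On that convention the step has a 4.1 kcal/mol barrier at ωB97M-V/def2-TZVP//B3LYP-D3(BJ)/def2-SVP in the gas phase, in electronic energy, above the separated molecules.

The first term to bring in is the zero-point energy of the vibrations. With it the step has a 4.2 kcal/mol barrier at ωB97M-V/def2-TZVP//B3LYP-D3(BJ)/def2-SVP in the gas phase, in electronic energy with zero-point energy, above the separated molecules. At B3LYP-D3(BJ)/def2-SVP in the gas phase, electronic energy with zero-point energy in place of electronic energy moves the barrier, counted from the separated molecules, by 0.1 kcal/mol: the two values count as about the same.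

The enthalpy of activation is the heat content of the transition state minus that of the starting point, with zero-point and thermal vibrational energy included in both. Here the step has a 4.2 kcal/mol barrier at ωB97M-V/def2-TZVP//B3LYP-D3(BJ)/def2-SVP in the gas phase, in enthalpy, above the separated molecules. At B3LYP-D3(BJ)/def2-SVP in the gas phase, enthalpy in place of electronic energy moves the barrier, counted from the separated molecules, by 0.1 kcal/mol: the two values count as about the same.

Free energy is the next kind, taken first in its harmonic form with a pressure standard state. The calculation assigns the step a 17.1 kcal/mol barrier at ωB97M-V/def2-TZVP//B3LYP-D3(BJ)/def2-SVP in the gas phase, in free energy (harmonic, 1 atm), above the separated molecules. At B3LYP-D3(BJ)/def2-SVP in the gas phase, free energy (harmonic, 1 atm) in place of electronic energy raises the barrier, counted from the separated molecules, by 13.0 kcal/mol.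

The treatment of the low modes comes next. Grimme's scheme gives an 18.3 kcal/mol barrier at ωB97M-V/def2-TZVP//B3LYP-D3(BJ)/def2-SVP in the gas phase, in free energy (low modes after Grimme, 1 atm), above the separated molecules. At B3LYP-D3(BJ)/def2-SVP in the gas phase, free energy (low modes after Grimme, 1 atm) in place of electronic energy raises the barrier, counted from the separated molecules, by 14.2 kcal/mol.

The remaining variation is the standard state, now a concentration. The harmonic form then gives a 15.2 kcal/mol barrier at ωB97M-V/def2-TZVP//B3LYP-D3(BJ)/def2-SVP in the gas phase, in free energy (harmonic, 1 M), above the separated molecules. At B3LYP-D3(BJ)/def2-SVP in the gas phase, free energy (harmonic, 1 M) in place of electronic energy raises the barrier, counted from the separated molecules, by 11.1 kcal/mol. Grimme's scheme then gives a 16.4 kcal/mol barrier at ωB97M-V/def2-TZVP//B3LYP-D3(BJ)/def2-SVP in the gas phase, in free energy (low modes after Grimme, 1 M), above the separated molecules. At B3LYP-D3(BJ)/def2-SVP in the gas phase, free energy (low modes after Grimme, 1 M) in place of electronic energy raises the barrier, counted from the separated molecules, by 12.3 kcal/mol.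

Each barrier up to here starts from the separated molecules. The two partners also form a complex, the minimum at the reactant end of the path. That zero gives an 11.5 kcal/mol barrier at ωB97M-V/def2-TZVP//B3LYP-D3(BJ)/def2-SVP in the gas phase, in electronic energy, above the complex of the two partners. The same zero gives an 11.2 kcal/mol barrier at ωB97M-V/def2-TZVP//B3LYP-D3(BJ)/def2-SVP in the gas phase, in free energy (harmonic, 1 M), above the complex of the two partners. Counted from the complex of the two partners the barrier in electronic energy at B3LYP-D3(BJ)/def2-SVP in the gas phase is 12.8 kcal/mol higher than counted from the separated molecules. One caution: in a basis of this size each partner borrows the other's basis functions once the two are close, which lowers the complex and the transition state by a few kcal/mol against the separated molecules (basis-set superposition).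

The path has a reaction energy of -57.7 kcal/mol at ωB97M-V/def2-TZVP//B3LYP-D3(BJ)/def2-SVP in the gas phase, in electronic energy, between the minima at the two ends of the path. It also has a reaction energy of -48.1 kcal/mol at B3LYP-D3(BJ)/def2-SVP in the gas phase, in electronic energy, between the minima at the two ends of the path.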